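`Fc1c(F)c(F)c([N:2]=[N+:3]=[N-:7])c(F)c1F.c1coc([C:8]#[CH:5])c1`

Across four alkynes that meet one and the same azide and differ in the group on C8, which quantity changes from member to member along with the barrier?

The answer starts at the reacting atoms. Take the 2-furyl member as drawn, `Fc1c(F)c(F)c([N:2]=[N+:3]=[N-:7])c(F)c1F.c1coc([C:8]#[CH:5])c1>>Fc1c(F)c(F)c(-[n:2]2[n:3][n:7][cH:5][c:8]2-c2ccco2)c(F)c1F`. The azide `[N-:7]=[N+:3]=[N:2]c1c(F)c(F)c(F)c(F)c1F` is common to all four members. Its N2 carries a benzene ring with five fluorine atoms, N3 is the central nitrogen with the formal plus charge, and N7 is the terminal nitrogen with the formal minus charge and no substituent. On the alkyne side, C5 is the terminal carbon and bears one hydrogen, and C8 bears the group that varies. The two ends of the azide chain meet the two ends of the triple bond: N2-C8 forms and N7-C5 forms. N2, N3 and N7 stay connected in a row and C8 stays bonded to C5, so a ring closes through these atoms. The product `Fc1c(F)c(F)c(-[n:2]2[n:3][n:7][cH:5][c:8]2-c2ccco2)c(F)c1F` holds a five-membered ring with three nitrogen atoms and two carbon atoms. In every member the fluorinated benzene ring on N2 and the varied group on C8 stand on neighbouring atoms of the new ring, and C5 keeps its hydrogen.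

The change from member to member sits directly on C8, a reacting atom. No member carries a change on N2, N3, N7 or C5. The 2-furyl member brings `C#Cc1ccco1`, where the ring carbon bound to the triple bond has the ring oxygen as a direct neighbour. The 3-furyl member brings `C#Cc1ccoc1`, the same ring joined at the next carbon, with one ring carbon standing between the point of attachment and the oxygen. The oxazol-2-yl member brings `C#Cc1ncco1`, where the attached ring carbon sits between the ring oxygen and a ring nitrogen. The difluoromethyl member brings `C#CC(F)F`, with a single saturated carbon that holds two fluorine atoms and one hydrogen. Three of the groups are five-membered rings, and the fourth has no ring at all. Among the three rings, the 2-furyl and oxazol-2-yl groups have oxygen on the attached carbon, and the 3-furyl group has it one atom further out.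

Three things are open. How high is the barrier for each member? How do the members compare in the energy of the whole reaction? And what do the two new bonds look like at the transition state?

The setting, unless another is named: electronic energy, ωB97M-V/def2-TZVP//B3LYP-D3(BJ)/def2-SVP, the gas phase, with a barrier measured from the separated molecules.

Setting the difluoromethyl group beside the 2-furyl ring, the barrier in electronic energy above the separated molecules at ωB97M-V/def2-TZVP//B3LYP-D3(BJ)/def2-SVP in the gas phase for the difluoromethyl member, 14.8 kcal/mol, is lower than that for the 2-furyl member, 16.1 kcal/mol. Setting the two remaining rings side by side, the barrier in electronic energy above the separated molecules at ωB97M-V/def2-TZVP//B3LYP-D3(BJ)/def2-SVP in the gas phase for the 3-furyl member, 17.0 kcal/mol, is higher than that for the oxazol-2-yl member, 15.3 kcal/mol. Across all four, the calculation has a range of 2.2 kcal/mol between the lowest and the highest value of the barrier in electronic energy above the separated molecules at ωB97M-V/def2-TZVP//B3LYP-D3(BJ)/def2-SVP in the gas phase in the series.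

Now the reaction energies. In rising order of the reaction energy in electronic energy between the separate, relaxed molecules of the two sides at ωB97M-V/def2-TZVP//B3LYP-D3(BJ)/def2-SVP in the gas phase: the oxazol-2-yl member, -74.9 kcal/mol; the difluoromethyl member, -73.7 kcal/mol; the 2-furyl member, -71.6 kcal/mol, and the 3-furyl member, -71.1 kcal/mol, about the same.

Next comes the transition state itself. Bond orders are Wiberg bond orders in the IAO basis, at B3LYP-D3(BJ)/def2-SVP. The transition state is early in all four members. How far have the new bonds come? The two forming bonds have made 22% of their change in bond order on average at the transition state of the 2-furyl member, and the two forming bonds have made 22% of their change in bond order on average at the transition state of the difluoromethyl member. For the two remaining rings, the two forming bonds have made 22% of their change in bond order on average at the transition state of the 3-furyl member, and the two forming bonds have made 22% of their change in bond order on average at the transition state of the oxazol-2-yl member.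

How evenly do the two bonds change? The calculation assigns a synchronicity of 0.90 at the transition state of the difluoromethyl member and a synchronicity of 0.82 at the transition state of the oxazol-2-yl member. For the two furan rings it assigns a synchronicity of 0.77 at the transition state of the 3-furyl member and a synchronicity of 0.76 at the transition state of the 2-furyl member.

The distances of the new bonds come at the end. For the N7-C5 bond, the optimised structures have an N7-C5 distance of 2.10 Å at the transition state of the difluoromethyl member and an N7-C5 distance of 2.07 Å at the transition state of the oxazol-2-yl member. The two furan rings bring an N7-C5 distance of 2.05 Å at the transition state of the 3-furyl member and an N7-C5 distance of 2.05 Å at the transition state of the 2-furyl member. C8 bears the group that varies, and the next bond to ask about is N2-C8. In rising order of the length of N2-C8 at the transition state: the difluoromethyl member, 2.22 Å; the oxazol-2-yl member, 2.28 Å; the 3-furyl member, 2.33 Å, and the 2-furyl member, 2.34 Å, about the same. Does the N2-C8 distance at the transition state go along with the barrier here?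

Among the four members, in every pair that differs in both, the lower barrier in electronic energy above the separated molecules at ωB97M-V/def2-TZVP//B3LYP-D3(BJ)/def2-SVP in the gas phase goes with the shorter N2-C8 distance at the transition state.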